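The bonds to make and to break can be read from the labels in `C[CH:3]=[N+:6]=[N-:1].FC(F)(F)[C:5]#[N:8]>>C[C@H:3]1[N:6]=[N:1][N:8]=[C:5]1C(F)(F)F`. Two bonds must be made, C3-C5 and N1-N8, and no bond has to be broken outright; the remaining changes lie in bonds that stay in place and are redrawn. As drawn, from left to right, this step is a 1,3-dipolar cycloaddition of a diazo compound to a nitrile.

The diazo compound is `C[CH:3]=[N+:6]=[N-:1]`. Its C3 carries a methyl group and one hydrogen and is double-bonded to N6, the central nitrogen, which bears a formal plus charge. N1 is the end nitrogen, with a formal minus charge, and its one neighbour is N6. The nitrile is `FC(F)(F)[C:5]#[N:8]`. Its C5 carries a trifluoromethyl group and is triple-bonded to N8, a nitrogen with no other neighbour.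

The two molecules join at both ends of each reacting unit: C3 pairs with C5, and N1 pairs with N8. C3-N6 drops to a single bond. C5-N8 drops to a double bond. Between N6 and N1 the drawing shows a double bond on both sides of the arrow, and the two formal charges are gone.

What is new in the product `C[C@H:3]1[N:6]=[N:1][N:8]=[C:5]1C(F)(F)F` is a ring of five atoms: C3, N6, N1, N8 and C5. C3 now bears the methyl group, its hydrogen, N6 and C5, four different neighbours, and it is drawn as a stereocentre. C5 bears the trifluoromethyl group and C3, and N1 now stands between N6 and N8.

The geometries come from B3LYP-D3(BJ)/def2-SVP; the barriers, electronic energies in the gas phase, count from the separated molecules. From B3LYP-D3(BJ)/def2-SVP to B3LYP-D3(BJ)/def2-TZVP this step's barrier goes from 4.7 kcal/mol to 7.5 kcal/mol: by +2.8 kcal/mol. The class's own record, 44 steps computed alike: a median move of +3.0 kcal/mol, eight of ten from +2.3 kcal/mol to +5.6 kcal/mol: this step lies inside that span. Add the class's median to a barrier at B3LYP-D3(BJ)/def2-SVP: in eight of ten or more of these steps the sum lay within 2.6 kcal/mol of the barrier at B3LYP-D3(BJ)/def2-TZVP; on a next step of the class allow for as much. For this step too the sum came within the allowance: 7.7 kcal/mol, 0.2 kcal/mol from its barrier at B3LYP-D3(BJ)/def2-TZVP; taken as it is, the barrier at B3LYP-D3(BJ)/def2-SVP misses that at B3LYP-D3(BJ)/def2-TZVP by 2.8 kcal/mol; this step is one of the 44 steps counted.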